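What has to happen to the bonds in `CO[B:5](OC)[CH2:6][C:7](C(C)(C)C)=[O:3]>>CO[B:5](OC)[O:3][C:7](C(C)(C)C)=[CH2:6]`, and how high is the barrier for it?

To get from the left side to the right side, B5-O3 has to be made and B5-C6 has to be broken. The step drawn here, read from left to right, is a 1,3-shift of boron from carbon to oxygen in an alpha-boryl ketone.

Let us go through the left-hand structure atom by atom. Boron B5 carries three substituents as drawn: two methoxy groups, each attached through its oxygen, and the methylene carbon C6. C6 bears two hydrogens, and its remaining bond runs to C7. C7 is the carbonyl carbon: it holds O3 by a double bond, it is joined to C6, and its third neighbour is the quaternary carbon of a tert-butyl group. O3 is attached to C7 alone. The reacting atoms make up the open chain B5, C6, C7, O3, with boron at one end and oxygen at the other. No atom in either structure carries a formal charge. The two methoxy groups stay on B5 and the tert-butyl group stays on C7 on both sides of the arrow.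

Alongside the new B5-O3 bond, C6-C7 rises to a double bond and C7-O3 drops to a single bond. In the product, B5 bears three oxygens, O3 links B5 to C7, and C6 is a terminal methylene carbon with no bond to boron.

Gas phase, electronic energies, barriers from the reactant at its lowest located minimum; the geometries come from B3LYP-D3(BJ)/def2-SVP. At B3LYP/def2-SVP this step's barrier is 27.8 kcal/mol, at B3LYP-D3(BJ)/def2-SVP 28.3 kcal/mol: a move by +0.5 kcal/mol. Of its class 50 steps are computed alike: for them that move has a median of +0.7 kcal/mol, and eight of ten lie between 0.0 kcal/mol and +1.4 kcal/mol: this step lies inside that span. A next step of this class computed alike: its barrier at B3LYP/def2-SVP plus the class's median, give or take 0.7 kcal/mol, is what to expect at B3LYP-D3(BJ)/def2-SVP: it held in eight of ten or more of these steps. This step's own sum, 28.5 kcal/mol, misses its barrier at B3LYP-D3(BJ)/def2-SVP by 0.2 kcal/mol: within the allowance; taken as it is, the barrier at B3LYP/def2-SVP misses that at B3LYP-D3(BJ)/def2-SVP by 0.5 kcal/mol; this step is itself among the 50 steps counted.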